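When `[CH2-]/[N+](C)=C\C` meets `CC(C)=COC(F)(F)F`, how many rival ways are there to close a ring, and can the calculation tell them apart?

Start with the atoms. In `C/[N+:1]([CH2-:3])=[CH:2]/C`, N1 carries a methyl group and the positive formal charge and is double-bonded to C2, which bears a methyl group of its own; C3 is the methylene end, with the negative formal charge. In `C[C:7](C)=[CH:6]OC(F)(F)F`, C6 bears the trifluoromethoxy group and is double-bonded to C7, which bears two methyl groups. C2 and C3 are the two ends of one molecule, C6 and C7 the two ends of the other, and joining end to end closes a five-membered ring. There are two ways to pair these ends.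

One pairing is path 2, drawn as `C/[N+:1]([CH2-:3])=[CH:2]/C.C[C:7](C)=[CH:6]OC(F)(F)F>>C[N:1]1[CH2:3][C@@H:6](OC(F)(F)F)[C:7](C)(C)[C@H:2]1C`: C2-C7 and C3-C6 form. The other is path 4, drawn as `C/[N+:1]([CH2-:3])=[CH:2]/C.C[C:7](C)=[CH:6]OC(F)(F)F>>C[N:1]1[CH2:3][C:7](C)(C)[C@H:6](OC(F)(F)F)[C@@H:2]1C`: C2-C6 and C3-C7 form. Each pairing then comes under two names. Path 2 is exo and path 1, with the product `C[C@H:2]1[N:1](C)[CH2:3][C@H:6](OC(F)(F)F)[C:7]1(C)C`, is endo, and both make C2-C7 and C3-C6. Path 4 is exo and path 3, with the product `C[C@@H:2]1[C@@H:6](OC(F)(F)F)[C:7](C)(C)[CH2:3][N:1]1C`, is endo, and both make C2-C6 and C3-C7. On all four paths C2-N1 drops to a single bond, and the double bond between C6 and C7 drops to a single bond too.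

What has to be known, then? How far have the new bonds come at each transition state? Has one of a pair come further than the other? How high is each barrier, and do four such barriers separate at all?

A word on the measure used: bond orders are Wiberg bond orders in the IAO basis and charges are IAO charges, at B3LYP-D3(BJ)/def2-SVP. Take path 2: C2-C7 stands at 27% of its change in bond order at the transition state of path 2, and C3-C6 stands at 27% of its change in bond order. On path 1, C2-C7 stands at 26% of its change in bond order at the transition state of path 1, and C3-C6 stands at 29% of its change in bond order. On path 4, C2-C6 stands at 26% of its change in bond order at the transition state of path 4, and C3-C7 stands at 29% of its change in bond order. On path 3, C2-C6 stands at 27% of its change in bond order at the transition state of path 3, and C3-C7 stands at 27% of its change in bond order.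

Now the heights, all from one common zero. Unless something else is named, an energy here is an electronic energy at ωB97M-V/def2-TZVP on geometries from B3LYP-D3(BJ)/def2-SVP in the gas phase and a barrier is counted from the separated molecules. Path 2 has a 4.8 kcal/mol barrier in electronic energy above the separated molecules at ωB97M-V/def2-TZVP//B3LYP-D3(BJ)/def2-SVP in the gas phase on path 2. Path 1 has a 5.7 kcal/mol barrier in electronic energy above the separated molecules at ωB97M-V/def2-TZVP//B3LYP-D3(BJ)/def2-SVP in the gas phase on path 1. Path 4 comes to a 5.3 kcal/mol barrier in electronic energy above the separated molecules at ωB97M-V/def2-TZVP//B3LYP-D3(BJ)/def2-SVP in the gas phase on path 4. Path 3 shows a 3.9 kcal/mol barrier in electronic energy above the separated molecules at ωB97M-V/def2-TZVP//B3LYP-D3(BJ)/def2-SVP in the gas phase on path 3. The four barriers span a range of 1.8 kcal/mol between the lowest and the highest value of the barrier in electronic energy above the separated molecules at ωB97M-V/def2-TZVP//B3LYP-D3(BJ)/def2-SVP in the gas phase in the series.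

Can path 3 and path 2 be told apart? The barrier in electronic energy above the separated molecules at ωB97M-V/def2-TZVP//B3LYP-D3(BJ)/def2-SVP in the gas phase of path 3 and that of path 2 lie 0.9 kcal/mol apart, which counts as about the same. Path 3 and path 2 lie too close to name a winner.

The other pairs still need asking about. What of the two endo paths? The barrier in electronic energy above the separated molecules at ωB97M-V/def2-TZVP//B3LYP-D3(BJ)/def2-SVP in the gas phase on path 1, 5.7 kcal/mol, is higher than that on path 3, 3.9 kcal/mol. And the two exo paths? The barrier in electronic energy above the separated molecules at ωB97M-V/def2-TZVP//B3LYP-D3(BJ)/def2-SVP in the gas phase on path 4, 5.3 kcal/mol, and that on path 2, 4.8 kcal/mol, are about the same. What of path 4 and path 3, which share their new bonds? Going from path 4 to path 3 lowers the barrier in electronic energy above the separated molecules at ωB97M-V/def2-TZVP//B3LYP-D3(BJ)/def2-SVP in the gas phase by 1.4 kcal/mol, from 5.3 kcal/mol to 3.9 kcal/mol.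

Back to the bonds, one path at a time: does any transition state have one new bond out in front? At the transition state of path 2, C2-C7 and C3-C6 are about equally far along. C3-C6 and C2-C7 are about equally far along at the transition state of path 1. At the transition state of path 4, C3-C7 and C2-C6 are about equally far along. C2-C6 and C3-C7 are about equally far along at the transition state of path 3. And where along the path do these structures stand? The transition state is early in all four paths.

What does the methylene end look like at these points? The calculation has C3 with a charge of -0.30 e at the transition state of path 2, and C3 with a charge of -0.28 e at the transition state of path 1. For the other pairing it has C3 with a charge of -0.29 e at the transition state of path 4, and C3 with a charge of -0.31 e at the transition state of path 3.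

And the four products, set against the starting molecules? In rising order of the reaction energy in electronic energy between the separate, relaxed molecules of the two sides at ωB97M-V/def2-TZVP//B3LYP-D3(BJ)/def2-SVP in the gas phase: path 3, -71.6 kcal/mol, and path 1, -71.1 kcal/mol, and path 4, -71.0 kcal/mol, and path 2, -70.7 kcal/mol, about the same.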